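At the first sight of `COC(=O)[C:1]1=[CH:8][C@H:3]2C[C@@H](c3ccoc3)[C@@H:9]1[O:2][C:7]2=O>>COC(=O)[C:1]1=[CH:9][C@H](c2ccoc2)C[CH:3]=[CH:8]1.O=[C:7]=[O:2]` the forecaster thought of the bridging lactone leaving as carbon dioxide.

As drawn, from left to right, this step is a retro-Diels-Alder loss of carbon dioxide from the bicyclic adduct of a 2-pyrone and an alkene.

The drawing can be read before anything is weighed. The reactant holds a six-membered carbon ring. A bridge of two atoms, O2 and C7, joins C9 to C3, and C1 bears the ester group. Two bonds break, C3-C7 and C9-O2. C3-C8 rises to a double bond, C1-C9 rises to a double bond, and C8-C1 drops to a single bond. O2-C7 gains double-bond character. Three things have to be known: how high the climb is, how long the two breaking bonds are at the saddle point, and what that saddle point looks like.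

What could be said of these from the structures alone? The forecaster reasoned that the stability of carbon dioxide and the new diene in conjugation with the ester would help the step along. It argued that these gains should ease the climb but that both sigma bonds would still be strong. The forecaster expected the new diene to give its help only once the pi reorganisation had gone a good way. It judged from this balance what the barrier would be. On the lengths, the forecaster reasoned that the polarisation of the lactone oxygen and the allylic position of C9 would send the oxygen off readily. The forecaster argued that C3-C7 should be the longer of the two because C7 would already be straightening toward the linear product. Both bonds should lie beyond their equilibrium lengths and the new pi bonds should remain incomplete, so the forecaster concluded that the transition state would be central.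

Now the climb, and what the far side of it returns. What follows is electronic energy at ωB97M-V/def2-TZVP on geometries from B3LYP-D3(BJ)/def2-SVP in the gas phase wherever nothing else is named, with each barrier counted from the reactant at its lowest located minimum. The balance between the two sides comes out as a reaction energy in electronic energy between the separate, relaxed molecules of the two sides at ωB97M-V/def2-TZVP//B3LYP-D3(BJ)/def2-SVP in the gas phase that comes to -0.3 kcal/mol. With the saddle point and the minima on both sides kept as optimised at B3LYP-D3(BJ)/def2-SVP, the barrier in electronic energy above the reactant at its lowest located minimum in the gas phase comes to 33.0 kcal/mol at B3LYP-D3(BJ)/def2-SVP, 32.2 kcal/mol at B3LYP-D3(BJ)/6-31G(d), 39.6 kcal/mol at M06-2X/def2-TZVP, 40.3 kcal/mol at ωB97X-D/def2-SVP and 39.3 kcal/mol at ωB97M-V/def2-TZVP. The blind forecast of 30.0 kcal/mol for the barrier in electronic energy above the reactant at its lowest located minimum at ωB97M-V/def2-TZVP//B3LYP-D3(BJ)/def2-SVP in the gas phase lies 9.3 kcal/mol under the calculated value. How much does a continuum around the molecule alter the figure? Going from the gas phase to the SMD (solvation model based on density) continuum model of acetonitrile at B3LYP-D3(BJ)/def2-SVP, in electronic energy, moves the barrier, counted from the reactant at its lowest located minimum, by 0.5 kcal/mol, which counts as about the same.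

Next the geometry, taking the carbon-carbon bond to begin with. The path opens with C3-C7 at 1.53 Å at the reactant end of the path and arrives at C3-C7 at 1.83 Å at the transition state. The forecast of 2.20 Å for C3-C7 is 0.37 Å longer than the calculated value. What of the carbon-oxygen bond? Its path opens with C9-O2 at 1.45 Å at the reactant end of the path and arrives at C9-O2 at 2.16 Å at the transition state. The forecast of 2.00 Å for C9-O2 is 0.16 Å shorter than the calculated value. The guess that C3-C7 would be the longer of the two at the transition state does not hold.

Distances alone leave the electrons out of account, so a second measure is needed. By bond order is meant the Wiberg bond order in the IAO basis, by charge the IAO charge, at B3LYP-D3(BJ)/def2-SVP. The bond order of C3-C7 at the transition state, 0.55, is larger than that of C9-O2, 0.28. What share of each change has been made at the saddle point? C3-C7 has made 41% of its change in bond order at the transition state, and C9-O2 has made 70% of its change in bond order. On average the two breaking bonds stand at 56% of their change in bond order, and the step has a synchronicity of 0.75 at the transition state. As for the sequence, along the path C3-C7 lags behind C9-O2. And the bonds of the ring and the departing fragment? Here stand a bond order of 1.31 for C3-C8 at the transition state, a bond order of 1.37 for C1-C9 and a bond order of 1.52 for O2-C7. Does the path pause anywhere on the way? The path runs in one stage.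

That leaves the look of the saddle point. The blind forecast that the transition state would be central holds: this is a central transition state.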